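You ask: which bonds change in each of the two channels found from `[CH2:3]=[C:6]([O:9][C:2](C)=O)[C:7](N)=O`, and how high is each barrier?

Take your time with the drawing. With its reacting atoms labelled for channel 2, the reactant is `C[C:2](=O)[O:9][C:6](C(N)=O)=[CH2:3]`. O9 bridges C2 and C6. C2 carries a methyl group and a doubly bonded oxygen. C6 carries the methylene carbon C3 through a double bond, and it carries the amide group as well. The labels for channel 1 add the amide carbon, C7: `C=[C:6]([O:9][C:2](C)=O)[C:7](N)=O`.

Now the fork. Channel 2 is drawn as `C[C:2](=O)[O:9][C:6](C(N)=O)=[CH2:3]>>C[C:2](=O)[CH2:3][C:6](C(N)=O)=[O:9]`. C3-C2 forms and C2-O9 breaks; C6-O9 rises to a double bond and C3-C6 drops to a single bond. The product side is one molecule, `CC(=O)CC(=O)C(N)=O`. Channel 1 is drawn as `C=[C:6]([O:9][C:2](C)=O)[C:7](N)=O>>C[C:2](=O)[C:7](N)=O.C=[C:6]=[O:9]`. C2-C7 forms, C7-C6 breaks and C2-O9 breaks; C6-O9 rises to a double bond. Its product side is two molecules, `CC(=O)C(N)=O` and `C=C=O`. In each channel the reacting atoms form a ring of four atoms at the transition state.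

Before any number, here is what a forecaster expected from the structures alone. The forecaster reasoned that channel 2 would need only one bond broken and one formed. The forecaster thought that its product with three carbonyl groups would be stabilised by conjugation, and it reasoned that this would pull the transition state down. The forecaster argued that channel 1 would demand more, with two bonds to break and one to form. Breaking a carbon-carbon bond to a carbonyl carbon was expected to be costly. The forecaster judged that joining C2 to C7 would set one electrophilic carbon against another. The fragment holding C6 and O9 was expected to be high in energy. The forecaster expected that the transition state of channel 1 would sit above that of channel 2. It guessed a figure for the gap as well.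

Barriers are counted from the reactant as the data set optimised it on its own; unless something else is named they are given in electronic energy, in the gas phase, at B3LYP-D3/TZVP. The energies are the RGD1 data set's own, at B3LYP-D3/TZVP; the set assigned each saddle point to its reaction with a trained classifier and reports no path followed from any of them at a DFT level; bond orders and charges are ours, at B3LYP-D3(BJ)/def2-SVP on the data set's geometries.

Now the two barriers. The blind forecast that channel 2 would have the lower barrier holds: the barrier in electronic energy at B3LYP-D3/TZVP in the gas phase (above the reactant as the data set optimised it on its own) on channel 1, 79.3 kcal/mol, is higher than that on channel 2, 43.8 kcal/mol. The size of the gap comes next: the blind forecast of 12.0 kcal/mol for the gap by which channel 2 would lie below the other, both barriers taken in electronic energy at B3LYP-D3/TZVP in the gas phase (above the reactant as the data set optimised it on its own), came out 23.5 kcal/mol too small. Channel 2 has the lower barrier of the two channels told here, and the barrier in electronic energy at B3LYP-D3/TZVP in the gas phase (above the reactant as the data set optimised it on its own) of channel 2 lies 35.5 kcal/mol below that of channel 1.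

Now the two reaction energies. The reaction energy in electronic energy at B3LYP-D3/TZVP in the gas phase (between the molecules of the two sides, each as the data set optimised it on its own) on channel 1, 17.3 kcal/mol, is higher than that on channel 2, -5.8 kcal/mol.

Next come the saddle points themselves, one picture for each channel. Bond orders are Wiberg bond orders in the IAO basis, at B3LYP-D3(BJ)/def2-SVP on the data set's geometries. C3-C2 has made 37% of its change in bond order at the transition state of channel 2, and C2-O9 has made 62% of its change in bond order. Comparing that pair: C2-O9 is further along than C3-C2 at the transition state of channel 2. On average the two forming and breaking bonds stand at 50% of their change in bond order at the transition state of channel 2.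

Three bonds count in the other channel: C2-C7 has made 29% of its change in bond order at the transition state of channel 1, C7-C6 has made 56% of its change in bond order, and C2-O9 has made 77% of its change in bond order. Ranking these three: at the transition state of channel 1, C7-C6 is less advanced than C2-O9, and at the transition state of channel 1, C7-C6 is further along than C2-C7. On average the three forming and breaking bonds stand at 54% of their change in bond order at the transition state of channel 1.

Now place each saddle point between its two sides: the transition state is central in both channels. Then the synchronicity: the synchronicity at the transition state of channel 1, 0.77, and that at the transition state of channel 2, 0.74, are about the same.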